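A: Start with what is drawn. The reactant is `C=C(C(C)=O)/C(O)=C\N`, with labels `C=[C:7]([C:2](C)=O)/[C:5](O)=[CH:9]\N`. C7 carries a terminal methylene group and the acetyl group, whose carbonyl carbon is C2. Next to C7 stands C5, which bears the hydroxyl group. C5 is drawn with a double bond to C9, and C9 bears the amino group and one hydrogen.

B: And the product?

A: It is `C=[C:7]=[C:5](O)[CH:9](N)[C:2](C)=O`. The acetyl group now sits on C9. C2-C9 forms and C2-C7 breaks. C5-C7 rises to a double bond. C5-C9 drops to a single bond. C7 ends up in the middle of two cumulated double bonds.

B: So the acetyl carbon moves from one end of a three-carbon unit to the other. Which atoms make up the ring at the transition state?

A: C2, C7, C5 and C9, a ring of four atoms.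

B: What would one expect from the structures alone?

A: The forecaster reasoned that the oxygen-bearing C5 should make C9 the attacking end of the enol. It thought that the amino group would help C9 take up the acetyl carbon, and that the carbonyl oxygen could ease the slide. The forecaster still expected a costly passage, since a four-membered arrangement and a cumulated product should both weigh on the barrier.

B: And the timing?

A: The forecaster judged the product to be the less comfortable partner, so it expected a late transition state. It argued that the old bond to C7 would have to loosen before the new bond to C9 could build. The forecaster pictured both changes in a single passage, so it expected one stage.

B: Then set the conventions and walk along the path.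

A: For the energies, what follows is electronic energy at B3LYP-D3(BJ)/def2-SVP in the gas phase wherever nothing else is named, with each barrier counted from the minimum at the reactant end of the path. For the bonds, the bond orders are of Wiberg's kind, in the IAO basis.

B: Where do the acetyl carbon and its two partners stand at the start of the stretch?

A: There the acetyl carbon is still attached to C7: at 1% of the stretch of the path in which the bonds change the electronic energy at B3LYP-D3(BJ)/def2-SVP in the gas phase is 8.3 kcal/mol above the minimum at the reactant end of the path, with C2-C9 at 2.96 Å (bond order 0.02), C2-C7 at 1.51 Å (0.95).

B: Look next at the top of the profile. Where is it?

A: In the calculation, the transition state comes at 75% of the stretch of the path in which the bonds change. With the four-membered ring in place, at 75% of the stretch of the path in which the bonds change the electronic energy at B3LYP-D3(BJ)/def2-SVP in the gas phase is 69.5 kcal/mol above the minimum at the reactant end of the path, with C2-C9 at 1.80 Å (bond order 0.61), C2-C7 at 1.79 Å (0.59).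

B: How high is the climb, then?

A: The path's own value is a barrier of 69.5 kcal/mol in electronic energy above the minimum at the reactant end of the path at B3LYP-D3(BJ)/def2-SVP in the gas phase. Beside it, the second level has a barrier of 67.2 kcal/mol in electronic energy above the minimum at the reactant end of the path at ωB97M-V/def2-TZVP//B3LYP-D3(BJ)/def2-SVP in the gas phase.

B: Against the height, how did the estimate stand?

A: The blind forecast of 38.0 kcal/mol for the barrier in electronic energy above the minimum at the reactant end of the path at B3LYP-D3(BJ)/def2-SVP in the gas phase was 31.5 kcal/mol too low.

B: And the place of the saddle point?

A: On that, the blind forecast that the transition state would be late does not hold: judged by how far the bond changes have come, the transition state is central.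

B: Which of the two bonds to C2 has the greater progress there?

A: By the bond orders, C2-C9 is further along than C2-C7 at the transition state. Along the whole stretch, C2-C9 reaches half of its change at 70% of the stretch of the path in which the bonds change, and C2-C7 reaches half of its change at 77% of that stretch.

B: The sequence, then?

A: As to sequence, the blind forecast that C2-C7 would change before C2-C9 along the path has the numbers leaning against it: they put C2-C9 ahead, though not by enough on every measure for a firm call.

B: Is there any resting point between the two ends?

A: The profile's shape: the forecast that the path would run in one stage holds: the path runs in one stage.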